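The bonds to make and break in `C[C:6]#[C:7][CH2:4][N@+:8](C)(c1ccco1)[O-:9]>>C[C:6](=[C:7]=[CH2:4])[O:9][N:8](C)c1ccco1`: C6-O9 forms and C4-N8 breaks. On the left, N8 carries the formal plus charge and O9 the formal minus charge. N8 also holds a methyl group and a furan ring, and both stay on it through the step. N8 and O9 stay bonded as well, and on the right O9 holds C6 too, the alkyne carbon that bears the other methyl group. Both formal charges are gone in the drawn product. The carbon chain rearranges its multiple bonds: C6-C7 is drawn triple on the left and double on the right, and C7-C4 rises to a double bond. So C6, C7 and C4 end as an allene, with O9 on its substituted end.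

As drawn, from left to right, this step is a [2,3] shift of propargylamine N-oxides to O-allenyl hydroxylamines.

The saddle point and the minima on both sides were optimised at B3LYP-D3(BJ)/def2-SVP in the gas phase, and every other level in these notes is a single point on those same structures. Two things are open. How high is the barrier for bringing O9 onto C6 while C4-N8 breaks? And how far do the barrier and the reaction energy differ from level to level?

Now the energies, starting from the level of the geometries. Here the level is B3LYP-D3(BJ)/def2-SVP in the gas phase, energies are told in electronic energy and a barrier is measured from the reactant at its lowest located minimum, save where something else is named. From `CC#CC[N@@+](C)([O-])c1ccco1` to the saddle point, the calculation gives a 10.0 kcal/mol barrier at B3LYP-D3(BJ)/def2-SVP in the gas phase, in electronic energy, above the reactant at its lowest located minimum. Carrying on to `C=C=C(C)ON(C)c1ccco1`, the step comes with a -25.0 kcal/mol reaction energy at B3LYP-D3(BJ)/def2-SVP in the gas phase, in electronic energy, between the reactant and the product, each at its lowest located minimum. Those two numbers are my reference from here on. For each further level I note three things in the same order: barrier, reaction energy, shift against the reference.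

Next is B3LYP-D3(BJ)/def2-TZVP, which differs from the geometry's level in its basis set alone. On the same structures it gives an 11.0 kcal/mol barrier at B3LYP-D3(BJ)/def2-TZVP//B3LYP-D3(BJ)/def2-SVP in the gas phase, in electronic energy, above the reactant at its lowest located minimum. For the whole step it has a -20.5 kcal/mol reaction energy at B3LYP-D3(BJ)/def2-TZVP//B3LYP-D3(BJ)/def2-SVP in the gas phase, in electronic energy, between the reactant and the product, each at its lowest located minimum. Going from B3LYP-D3(BJ)/def2-SVP to B3LYP-D3(BJ)/def2-TZVP//B3LYP-D3(BJ)/def2-SVP, in electronic energy in the gas phase, moves the barrier, counted from the reactant at its lowest located minimum, by 1.0 kcal/mol: the two values count as about the same.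

Same family of names, another basis set again: what does B3LYP/6-31G(d) give? The saddle point comes out with an 11.0 kcal/mol barrier at B3LYP/6-31G(d)//B3LYP-D3(BJ)/def2-SVP in the gas phase, in electronic energy, above the reactant at its lowest located minimum. The step as a whole has a -24.2 kcal/mol reaction energy at B3LYP/6-31G(d)//B3LYP-D3(BJ)/def2-SVP in the gas phase, in electronic energy, between the reactant and the product, each at its lowest located minimum. Going from B3LYP-D3(BJ)/def2-SVP to B3LYP/6-31G(d)//B3LYP-D3(BJ)/def2-SVP, in electronic energy in the gas phase, moves the barrier, counted from the reactant at its lowest located minimum, by 1.0 kcal/mol: the two values count as about the same.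

Now away from that family of names, with the structures still untouched. What does M06-2X/def2-TZVP give for this saddle point? Its answer is a 19.3 kcal/mol barrier at M06-2X/def2-TZVP//B3LYP-D3(BJ)/def2-SVP in the gas phase, in electronic energy, above the reactant at its lowest located minimum. The step comes with a -17.4 kcal/mol reaction energy at M06-2X/def2-TZVP//B3LYP-D3(BJ)/def2-SVP in the gas phase, in electronic energy, between the reactant and the product, each at its lowest located minimum. Going from B3LYP-D3(BJ)/def2-SVP to M06-2X/def2-TZVP//B3LYP-D3(BJ)/def2-SVP, in electronic energy in the gas phase, raises the barrier, counted from the reactant at its lowest located minimum, by 9.3 kcal/mol.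

One name remains, ωB97X-D/6-311+G(d,p), and the same three entries go down for it. The saddle point has a 17.0 kcal/mol barrier at ωB97X-D/6-311+G(d,p)//B3LYP-D3(BJ)/def2-SVP in the gas phase, in electronic energy, above the reactant at its lowest located minimum. The step has a -18.2 kcal/mol reaction energy at ωB97X-D/6-311+G(d,p)//B3LYP-D3(BJ)/def2-SVP in the gas phase, in electronic energy, between the reactant and the product, each at its lowest located minimum. Going from B3LYP-D3(BJ)/def2-SVP to ωB97X-D/6-311+G(d,p)//B3LYP-D3(BJ)/def2-SVP, in electronic energy in the gas phase, raises the barrier, counted from the reactant at its lowest located minimum, by 7.0 kcal/mol.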